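`CO[C:8](C)=[C:9]=O.C1COC(C[CH:1]=[O:2])O1>>CO[C@@:8]1(C)[C:9](=O)[O:2][C@H:1]1CC1OCCO1`

`CO[C:8](C)=[C:9]=O.COCC[CH:1]=[O:2]>>COCC[C@H:1]1[C@@:8](C)(OC)[C:9](=O)[O:2]1`

As drawn, from left to right, either reaction is a [2+2] cycloaddition of a ketene with a carbonyl compound to a beta-lactone.

The 1,3-dioxolan-2-yl member and the methoxymethyl member share one partner, the ketene `CO[C:8](C)=[C:9]=O`, in which C8 carries a methoxy group and a methyl group and is double-bonded to C9, which is in turn double-bonded to its oxygen. The second partner in each is an aldehyde: its carbonyl carbon C1 is double-bonded to O2 and bears one hydrogen and a methylene carbon. In both reactions C8-C1 forms and C9-O2 forms, C8-C9 drops to a single bond, C1-O2 drops to a single bond, and no bond breaks as drawn. The one changed group stands on the methylene carbon. In the 1,3-dioxolan-2-yl member, `[O:2]=[CH:1]CC1OCCO1`, it is a five-membered ring with two oxygen atoms, attached through the carbon between them; in the methoxymethyl member, `COCC[CH:1]=[O:2]`, it is a carbon bearing a methoxy group. The methylene carbon stands between this group and C1, and the group sits not on a reacting atom but on a neighbour of one. Each product holds a four-membered ring of three carbon atoms and one oxygen atom, with a carbonyl group on the ring and the changed group on its side chain.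

The two barriers have the same kind of zero: the separated molecules; electronic energy and the gas phase apply to every barrier here; gaps of 1.0 kcal/mol or less are left uncalled; one set of geometries, from B3LYP-D3(BJ)/def2-SVP, serves both levels. For the 1,3-dioxolan-2-yl member the barrier at B3LYP-D3(BJ)/def2-SVP is 13.1 kcal/mol, for the methoxymethyl member it is 14.4 kcal/mol: the two lie 1.3 kcal/mol apart, and the 1,3-dioxolan-2-yl member has the lower barrier. The barriers at ωB97M-V/def2-TZVP are 19.4 kcal/mol for the 1,3-dioxolan-2-yl member and 21.0 kcal/mol for the methoxymethyl member: the two lie 1.6 kcal/mol apart, and the 1,3-dioxolan-2-yl member has the lower barrier. From B3LYP-D3(BJ)/def2-SVP to ωB97M-V/def2-TZVP the 1,3-dioxolan-2-yl member's barrier moves by +6.3 kcal/mol and the methoxymethyl member's by +6.6 kcal/mol; the gap, the methoxymethyl member's barrier less the 1,3-dioxolan-2-yl member's, goes from +1.3 kcal/mol to +1.6 kcal/mol: a move of 0.3 kcal/mol. For the 461 pairs counted in this class, which 357 reactions make up, barriers move by 4.7 kcal/mol in the median, gaps by 0.7 kcal/mol, each taken without its sign; in eight of ten pairs the gap moves by 1.5 kcal/mol at most; 338 of the pairs have a gap that is called at B3LYP-D3(BJ)/def2-SVP: at ωB97M-V/def2-TZVP the order is kept in 306 of these, turned round in 4 and too close to call in 28; this pair is among those counted. As for a further pair of this class, the gap at B3LYP-D3(BJ)/def2-SVP carries over to ωB97M-V/def2-TZVP as it is, within 1.5 kcal/mol in eight cases of ten; a barrier by itself moves by 4.7 kcal/mol in the median, at least twice as far as a gap (0.7 kcal/mol); what is counted is what the change of level does to a pair's gap, not the error of either level. This pair's own move of the gap, 0.3 kcal/mol, lies within the 1.5 kcal/mol that covers eight cases of ten; and the order stands: the lower barrier is the 1,3-dioxolan-2-yl member's at B3LYP-D3(BJ)/def2-SVP and at ωB97M-V/def2-TZVP.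

How often such an estimate holds was counted on some computed cases of the class; for further cases it may hold less often.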